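A: We begin at the reactant end of the path, where every bond stands as drawn: `C[C:2]1=[C:5](c2ccc(C#N)cc2)[CH2:3][N:8]=[N:7][CH2:9]1>>C[C:2]([C:5](c1ccc(C#N)cc1)=[CH2:3])=[CH2:9].[N:8]#[N:7]`.

B: Walk me round the ring on the left.

A: Six atoms: C2, C5, C3, N8, N7, C9, and back to C2. C5-C2 and N7-N8 are drawn double, and every other bond of the ring is drawn single.

B: And what hangs on it?

A: C2 carries a methyl group. C5 carries a phenyl ring with a cyano group in the para position. C3 and C9 are methylene carbons, each bonded to one nitrogen: C3 to N8, C9 to N7.

B: What does the right-hand side demand?

A: Two molecules stand there. N7 and N8 leave as dinitrogen. The other molecule holds a chain of four carbons, C3, C5, C2, C9, with the methyl group still on C2 and the phenyl ring still on C5. So C3-N8 and C9-N7 must break. C3-C5 rises to a double bond, C2-C9 rises to a double bond, N7-N8 rises to a triple bond, and C5-C2 drops to a single bond.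

B: What name does the step carry?

A: The step drawn here, read from left to right, is a retro-Diels-Alder loss of dinitrogen from a 3,6-dihydropyridazine to a diene.

B: What do the energies and bond orders refer to?

A: Energies are given in electronic energy at B3LYP-D3(BJ)/def2-SVP in the gas phase, unless something else is named, and a barrier is counted from the minimum at the reactant end of the path. By bond order is meant the Wiberg bond order in the IAO basis, by charge the IAO charge.

B: Take C3-N8 and C9-N7 on the way up: what lengths and bond orders do they show?

A: 25% into the stretch of the path in which the bonds change, the electronic energy at B3LYP-D3(BJ)/def2-SVP in the gas phase stands at 11.2 kcal/mol above the minimum at the reactant end of the path; C3-N8 is 1.74 Å long (bond order 0.67), C9-N7 is 1.86 Å long (0.60).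

B: Where does the transition state lie?

A: The transition state lies at 29% of the stretch of the path in which the bonds change.

B: How high does it stand?

A: The transition state carries an 11.4 kcal/mol barrier in electronic energy above the minimum at the reactant end of the path at B3LYP-D3(BJ)/def2-SVP in the gas phase; beside it stands a 14.5 kcal/mol barrier in electronic energy above the minimum at the reactant end of the path at ωB97M-V/def2-TZVP//B3LYP-D3(BJ)/def2-SVP in the gas phase.

B: How much of their change have the two breaking bonds made at that point?

A: The two breaking bonds have made 40% of their change in bond order at the transition state, on average: by that measure (under 40% early, over 60% late) it is central; where it lies on the way, in per cent of the stretch, is another measure. As for the profile, the path runs in one stage.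

B: On the far side of the transition state, what lengths and bond orders do C3-N8 and C9-N7 show?

A: 95% into the stretch of the path in which the bonds change, the electronic energy at B3LYP-D3(BJ)/def2-SVP in the gas phase stands at 17.8 kcal/mol below the minimum at the reactant end of the path; C3-N8 is 2.49 Å long (bond order 0.06), C9-N7 is 2.53 Å long (0.05). The point at 95% of that stretch is not the path's end: its energy stands 13.1 kcal/mol above the minimum at the product end of the path. The calculation gives a -30.9 kcal/mol reaction energy in electronic energy between the minima at the two ends of the path at B3LYP-D3(BJ)/def2-SVP in the gas phase.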